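In `COC(=O)C[N+:3](=[CH2:2])[O-:8]`, C2 is a bare methylene end, joined by a double bond to N3. N3 carries a positive formal charge and O8, bonded to it, a negative one. The remaining group on N3 is a methylene leading to a methyl ester, so that ester stands next to the reacting atoms without being one of them. In `CCOC(=O)[C:4]#[CH:7]`, the triple bond runs between C4 and C7. C4 carries an ethyl ester group directly, and C7 carries only a hydrogen. So the two ends of that triple bond differ, and the drawing pairs them one way: the methylene end C2 goes to the ester-bearing C4, and O8 goes to the hydrogen-bearing C7.

The product as drawn is `CCOC(=O)[C:4]1=[CH:7][O:8][N:3](CC(=O)OC)[CH2:2]1`. Two bonds form, C2-C4 and O8-C7. The ring of the product has five atoms. Reading round it, C2 is bonded to N3, N3 to O8, O8 to C7, C7 to C4, and C4 back to C2. C2-N3 drops to a single bond. C4-C7 stands as a double bond in the product, with the ethyl ester still on C4 and the hydrogen still on C7. The formal charges on N3 and O8 are gone from the drawing, and the methyl ester arm stays on N3.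

The step drawn here, read from left to right, is a 1,3-dipolar cycloaddition of a nitrone to an alkyne.

For the numbers, unless something else is named, an energy here is an electronic energy at B3LYP-D3(BJ)/def2-SVP in the gas phase and a barrier is counted from the complex of the two partners. For the bonds, the bond orders are of Wiberg's kind, in the IAO basis.

Where does the transition state lie on the path? The transition state lies at 40% of the stretch of the path in which the bonds change. Look there at the atom pairs C2 and C4, and O8 and C7: 40% of the way along the stretch of the path in which the bonds change, the electronic energy at B3LYP-D3(BJ)/def2-SVP in the gas phase lies 10.1 kcal/mol above the complex of the two partners; C2-C4 measures 2.29 Å (bond order 0.28), O8-C7 measures 1.99 Å (0.37).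

How high is the barrier? The calculation gives a 10.1 kcal/mol barrier above the complex of the two partners, in electronic energy at B3LYP-D3(BJ)/def2-SVP in the gas phase. Beside it stands a 12.7 kcal/mol barrier above the complex of the two partners, in electronic energy at ωB97M-V/def2-TZVP//B3LYP-D3(BJ)/def2-SVP in the gas phase.

How far have the forming bonds come at the transition state? At the transition state the two forming bonds stand, on average, at 29% of their change in bond order; under 40% counts as early and over 60% as late, so it is early; the per cent of the stretch measures something else, the place on the way. The path has a single stage.

Then look again at C2-C4 and O8-C7: 97% of the way along the stretch of the path in which the bonds change, the electronic energy at B3LYP-D3(BJ)/def2-SVP in the gas phase lies 37.8 kcal/mol below the complex of the two partners; C2-C4 measures 1.58 Å (bond order 0.94), O8-C7 measures 1.40 Å (1.05). The path goes on beyond the point at 97% of that stretch: the energy there is still 13.8 kcal/mol above the minimum at the product end of the path. The step as a whole comes to a -51.6 kcal/mol reaction energy between the minima at the two ends of the path, in electronic energy at B3LYP-D3(BJ)/def2-SVP in the gas phase.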